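`CCC(CC)[S@@H+:2][SiH2-:5]>>CCC(CC)[S:2][SiH3:5]`

`CC(C)C(C(C)C)[S@H+:2][SiH2-:5]>>CC(C)C(C(C)C)[S:2][SiH3:5]`

The two reactions drawn here belong to one class: read from left to right, each is a shift of a hydrogen from sulfur to silicon in the Lewis adduct of a silylene with a single thiol molecule, the second half of the insertion into the S-H bond, computed in the gas phase.

The ethyl member and the isopropyl member share one reacting core: a sulfur atom, S2, carrying the hydrogen H2 and a formal positive charge, is bound to a silicon atom, Si5, carrying two other hydrogens and a formal negative charge. The third substituent on S2 is a carbon that bears one hydrogen and two identical alkyl groups. In both reactions, H2 shifts from sulfur to silicon: Si5-H2 forms and S2-H2 breaks. The one change between the members lies in those two alkyl groups, ethyl in the ethyl member and isopropyl in the isopropyl member. They stand on the carbon bonded to S2, next to a reacting atom and two bonds from it. Each product is a neutral molecule in which S2 links that carbon to Si5, now carrying three hydrogens.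

Each structure is optimised at B3LYP-D3(BJ)/def2-SVP, and the harmonic frequencies are computed on it at the same level; either member's barrier starts from the reactant at its lowest located minimum; which barrier is the lower is said only for gaps over 1.0 kcal/mol; the level and the medium stay the same throughout: B3LYP-D3(BJ)/def2-SVP, in the gas phase; to get the zero-point-corrected energy, the harmonic vibrations' zero-point energy is added to the electronic energy.

The ethyl member comes to a barrier of 16.3 kcal/mol in electronic energy, the isopropyl member to one of 15.0 kcal/mol, a gap of 1.3 kcal/mol with the isopropyl member as the lower.

In the zero-point-corrected energy the barrier is 14.1 kcal/mol for the ethyl member and 12.8 kcal/mol for the isopropyl member; the gap is 1.3 kcal/mol, and the lower barrier is the isopropyl member's.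

The ethyl member's barrier moves by -2.2 kcal/mol from electronic energy to the zero-point-corrected energy, the isopropyl member's by -2.2 kcal/mol: taken as the isopropyl member's barrier less the ethyl member's, the gap is -1.3 kcal/mol before the change and after, the same to the tenth.

Taking the counted pairs of the class together, 123 pairs of 117 reactions, the sizes of the moves have these medians: 2.3 kcal/mol for a barrier, 0.1 kcal/mol for a gap; for eight of ten gaps the move is 0.2 kcal/mol or less; of the 50 pairs with a called gap in electronic energy the order is the same in the zero-point-corrected energy for 49, the other way round for none and too close to call for 1; the class's count takes in this pair too.

If a further pair of this class is in question, what the gap is in electronic energy serves as the estimate in the zero-point-corrected energy, and eight of ten stay within 0.2 kcal/mol of that; a single barrier is another matter: its median move, 2.3 kcal/mol, is at least twice the gap's, 0.1 kcal/mol; none of these numbers says how accurate the harmonic treatment is.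

Here the gap moves by 0.0 kcal/mol, which is within the allowance of 0.2 kcal/mol; the isopropyl member has the lower barrier in electronic energy and in the zero-point-corrected energy alike: the order holds.

How often such an estimate holds was counted on some computed cases of the class; for further cases it may hold less often.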